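What sits at the reacting atoms? In `N#C[C:5]#[N+:9][O-:8]` a cyano group stands on C5, C5 is triple-bonded to N9, and N9 carries O8; the drawing gives N9 a formal positive charge and O8 a formal negative one. In `[S:1]=[C:4]1CCCCC1` C4 belongs to a six-membered carbon ring, has a methylene group on either side, and holds S1 by a double bond. The reaction as drawn is `N#C[C:5]#[N+:9][O-:8].C1CC[C:4](=[S:1])CC1>>N#C[C:5]1=[N:9][O:8][C:4]2(CCCCC2)[S:1]1`. As drawn, from left to right, this step is a 1,3-dipolar cycloaddition of a nitrile oxide to a thiocarbonyl group. Two bonds form, C5-S1 and O8-C4, and a five-membered ring closes through C5, N9, O8, C4 and S1. S1-C4 drops to a single bond, and C5-N9 is drawn triple on the left and double on the right.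

How high is the barrier, then, and which number has the right to that name? Terms come first: unless the sentence names something else, read every energy as electronic energy at ωB97M-V/def2-TZVP on geometries from B3LYP-D3(BJ)/def2-SVP in the gas phase and every barrier as measured from the separated molecules. On these terms the step has a barrier of 6.4 kcal/mol at ωB97M-V/def2-TZVP//B3LYP-D3(BJ)/def2-SVP in the gas phase, in electronic energy, above the separated molecules.

Does that figure survive once vibrations enter? The calculation places the saddle point at a barrier of 6.3 kcal/mol at ωB97M-V/def2-TZVP//B3LYP-D3(BJ)/def2-SVP in the gas phase, in electronic energy with zero-point energy, above the separated molecules. Next comes a barrier of 6.1 kcal/mol at ωB97M-V/def2-TZVP//B3LYP-D3(BJ)/def2-SVP in the gas phase, in enthalpy, above the separated molecules. And the free energy? Here the step shows a barrier of 16.9 kcal/mol at ωB97M-V/def2-TZVP//B3LYP-D3(BJ)/def2-SVP in the gas phase, in free energy (harmonic, 1 atm), above the separated molecules. That raises a further question: how are the soft vibrations handled? The treatment of low modes after Grimme gives each vibration an entropy between that of a harmonic oscillator and that of a free rotor, closer to the rotor the softer the vibration, while zero-point energy and enthalpy stay harmonic. With it the step has a barrier of 17.7 kcal/mol at ωB97M-V/def2-TZVP//B3LYP-D3(BJ)/def2-SVP in the gas phase, in free energy (low modes after Grimme, 1 atm), above the separated molecules. The standard state remains to be checked. One value now reads as a barrier of 15.0 kcal/mol at ωB97M-V/def2-TZVP//B3LYP-D3(BJ)/def2-SVP in the gas phase, in free energy (harmonic, 1 M), above the separated molecules. Its counterpart is a barrier of 15.8 kcal/mol at ωB97M-V/def2-TZVP//B3LYP-D3(BJ)/def2-SVP in the gas phase, in free energy (low modes after Grimme, 1 M), above the separated molecules.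

What happens if the structures stay and the electronic method changes? For the comparison, one set of structures, the saddle point and the minima on both sides as optimised at B3LYP-D3(BJ)/def2-SVP, gives a barrier in electronic energy above the separated molecules in the gas phase of 3.1 kcal/mol at B3LYP-D3(BJ)/def2-SVP, 7.4 kcal/mol at M06-2X/6-311+G(d,p), 9.0 kcal/mol at M06-2X/def2-TZVP, 8.0 kcal/mol at ωB97X-D/6-311+G(d,p) and 6.4 kcal/mol at ωB97M-V/def2-TZVP. How far does each method stand from the geometry's own level? In electronic energy in the gas phase, the change from B3LYP-D3(BJ)/def2-SVP to M06-2X/6-311+G(d,p)//B3LYP-D3(BJ)/def2-SVP raises the barrier, counted from the separated molecules, by 4.3 kcal/mol. With the other basis set of that functional, in electronic energy in the gas phase, the change from B3LYP-D3(BJ)/def2-SVP to M06-2X/def2-TZVP//B3LYP-D3(BJ)/def2-SVP raises the barrier, counted from the separated molecules, by 5.9 kcal/mol. For the remaining comparison, in electronic energy in the gas phase, the change from B3LYP-D3(BJ)/def2-SVP to ωB97X-D/6-311+G(d,p)//B3LYP-D3(BJ)/def2-SVP raises the barrier, counted from the separated molecules, by 4.9 kcal/mol.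

What does a surrounding continuum do to the count? The barrier, counted from the separated molecules, rises by 1.2 kcal/mol on the way from the gas phase into a conductor-like polarizable continuum model of toluene, at B3LYP-D3(BJ)/def2-SVP, in electronic energy, and the barrier, counted from the separated molecules, rises by 2.2 kcal/mol on the way from the gas phase into the SMD (solvation model based on density) continuum model of toluene, at B3LYP-D3(BJ)/def2-SVP, in electronic energy. The barrier, counted from the separated molecules, rises by 2.4 kcal/mol on the way from the gas phase into a conductor-like polarizable continuum model of acetonitrile, at B3LYP-D3(BJ)/def2-SVP, in electronic energy, and the barrier, counted from the separated molecules, rises by 2.8 kcal/mol on the way from the gas phase into the SMD (solvation model based on density) continuum model of acetonitrile, at B3LYP-D3(BJ)/def2-SVP, in electronic energy.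

Where does the step lead? The step shows a -33.4 kcal/mol reaction energy at B3LYP-D3(BJ)/def2-SVP in the gas phase, in electronic energy, between the minima at the two ends of the path. It also shows a -45.4 kcal/mol reaction energy at ωB97M-V/def2-TZVP//B3LYP-D3(BJ)/def2-SVP in the gas phase, in electronic energy, between the minima at the two ends of the path.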